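The forecaster could see the two drawn molecules, the list of bonds that change, and the level and medium asked for. It saw no number from the calculation: no energy, no length, no bond order. Here is what stood before it. Partner A is `[CH2:8]=[CH:3][C:7](=[CH2:5])C`, which bears C3, C5, C7 and C8, and partner B is `[CH2:2]=[CH:6]C(N)=O`, which bears C2 and C6. The whole step, with labels, is `C[C:7]([CH:3]=[CH2:8])=[CH2:5].NC(=O)[CH:6]=[CH2:2]>>C[C:7]1=[CH:3][CH2:8][C@@H:6](C(N)=O)[CH2:2][CH2:5]1`. In partner A the methyl group sits on C7, and the chain of four reacting carbons runs from C5 through C7 and C3 to C8. In partner B the amide group sits on C6, and C2 is the unsubstituted methylene end. Two new bonds are drawn: C8-C6 forms and C5-C2 forms, so a ring closes. C3-C7 rises to a double bond, while C8-C3 drops to a single bond, C7-C5 drops to a single bond and C6-C2 drops to a single bond. The product is a cyclohexene that carries the amide group on C6.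

The forecaster reasoned that the methyl group on C7 feeds electron density into partner A, and that C5 next to it should be the end keener to give electrons. It reasoned that the amide group pulls on the double bond of partner B, and that C2 should be the end keener to take them. The pairing of C5 with C2 was expected to be the main electronic pull between the partners. The forecaster concluded that C5-C2 would be the shorter of the two new contacts at the transition state, and that C8-C6 would be the longer. On the barrier, the forecaster argued that methyl and amide should help each other, and it judged that the amide would be only a middling puller of electrons. A barrier somewhat under that of an unhelped pair was therefore expected. The forecaster thought that both new bonds would still be long against a finished single bond, and that the transition state should be early.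

Now to the optimised saddle point, where the reacting atoms form a ring of six, endo and with the amide carbonyl group s-cis to the C6-C2 double bond, as specified. It carries a single imaginary frequency of 452i cm-1. For the contact at the substituted carbon of partner B, the geometry has C8-C6 at 2.43 Å at the transition state. The forecast of 2.40 Å for C8-C6 is 0.03 Å shorter than the calculated value and counts as a hit. At the other end of the ring the structure shows C5-C2 at 2.11 Å. On that distance, the forecast of 2.15 Å for C5-C2 is 0.04 Å longer than the calculated value and counts as a hit. For scale, the finished ring has C8-C6 at 1.56 Å at the product end of the path and C5-C2 at 1.54 Å.

How far have the bonds come? A word on terms: by bond order is meant the Wiberg bond order in the IAO basis, by charge the IAO charge, at B3LYP-D3(BJ)/def2-SVP. By that count, C8-C6 has made 27% of its change in bond order at the transition state, and C5-C2 has made 43% of its change in bond order. Over the pair, the two forming bonds have made 35% of their change in bond order on average. As to where the saddle point lies on the path, the blind forecast that the transition state would be early holds: the saddle point is early.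

What does it cost to bring the partners into this shape? The convention comes before the energies: unless something else is named, an energy here is an electronic energy at ωB97M-V/def2-TZVP on geometries from B3LYP-D3(BJ)/def2-SVP in the gas phase, and a barrier is counted from the separated molecules. Bending the two molecules is one part of the bill, and the electronic distortion energy of partner B at B3LYP-D3(BJ)/def2-SVP in the gas phase, 9.5 kcal/mol, is smaller than that of partner A, 19.2 kcal/mol. Against that stands an electronic interaction energy of -18.3 kcal/mol between the two distorted partners at the transition state at B3LYP-D3(BJ)/def2-SVP in the gas phase. The product side lies at a -47.4 kcal/mol reaction energy in electronic energy between the separate, relaxed molecules of the two sides at ωB97M-V/def2-TZVP//B3LYP-D3(BJ)/def2-SVP in the gas phase. The height of the climb depends on the method chosen: with the saddle point and the minima on both sides kept as optimised at B3LYP-D3(BJ)/def2-SVP, the barrier in electronic energy above the separated molecules in the gas phase comes to 10.3 kcal/mol at B3LYP-D3(BJ)/def2-SVP, 14.8 kcal/mol at M06-2X/6-311+G(d,p), 12.9 kcal/mol at M06-2X/6-31G(d), 14.4 kcal/mol at ωB97X-D/def2-SVP and 17.4 kcal/mol at ωB97M-V/def2-TZVP. The blind forecast of 18.5 kcal/mol for the barrier in electronic energy above the separated molecules at ωB97M-V/def2-TZVP//B3LYP-D3(BJ)/def2-SVP in the gas phase lies 1.1 kcal/mol over the calculated value and counts as a hit.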